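Let us put the reactant on the board and read it as drawn: `C[N:9]([O:4][CH2:1]O)[CH3:5]`. N9 carries two methyl groups and is bonded to O4. O4 is bonded to C1, and C1 carries a hydroxyl group and two hydrogens. C5 is one of the methyl carbons on N9, H5 is one of its hydrogens, and H1 is one of the hydrogens on C1. The same molecule can go two ways.

We draw channel 2 in full: `C[N:9]([O:4][CH2:1]O)[CH3:5]>>O[CH:1]=[O:4].C[N:9]=[CH2:5].[H][H]`. N9-O4 breaks, C5-H5 breaks, C1-H1 breaks, and H1-H5 forms. C5-N9 rises to a double bond, and C1-O4 rises to a double bond. The reacting atoms form a ring of six atoms, and the product side holds three molecules: `O=CO`, `C=NC` and `[H][H]`.

Channel 1 is `C[N:9](C)[O:4][CH2:1]O>>C[N+:9](C)([O-:4])[CH2:1]O`. C1-N9 forms and C1-O4 breaks. The reacting atoms form a ring of three atoms, and the one product, `C[N+:9](C)([O-:4])[CH2:1]O`, is drawn with a positive formal charge on N9 and a negative one on O4.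

What would one say from the drawings alone? The forecaster reasoned that the shift in channel 1 would need a tight three-centre arrangement with the migrating carbon bridging oxygen and nitrogen. It reasoned that the separated charges of the product would find scant support in the gas phase, so that this saddle point should sit high. For channel 2 the forecaster argued that the nitrogen-oxygen bond would be the weakest link of the molecule. It thought that the new carbonyl and imine double bonds should pay for the fragmentation. The forecaster judged that making dihydrogen would be costly, but that a cyclic and charge-neutral arrangement should keep the cost down. The forecaster expected that channel 2 would have the lower barrier.

Now we look at the saddle points, geometry before anything else. For channel 2 the calculation gives lengths of 1.02 Å for H1-H5 and 1.28 Å for C5-H5 and 2.17 Å for N9-O4 and 1.30 Å for C1-H1 at the transition state of channel 2. For channel 1 it gives lengths of 1.89 Å for C1-N9 and 1.95 Å for C1-O4 at the transition state of channel 1.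

Before we ask how far each bond has changed, a word on the measure: by bond order is meant the Wiberg bond order in the IAO basis, at B3LYP-D3(BJ)/def2-SVP on the data set's geometries. In the six-membered ring, the four forming and breaking bonds have made 45% of their change in bond order on average at the transition state of channel 2. On the heavy-atom bond against the new bond between the hydrogens: at the transition state of channel 2, N9-O4 is further along than H1-H5. Against the two bonds from carbon to hydrogen: at the transition state of channel 2, N9-O4 is further along than C5-H5, and N9-O4 is further along than C1-H1 at the transition state of channel 2. In the three-membered ring, the two forming and breaking bonds have made 57% of their change in bond order on average at the transition state of channel 1. On its two bonds: C1-O4 is further along than C1-N9 at the transition state of channel 1. On where the saddle points lie between the two sides: the transition state is central in both channels. On how evenly the bonds share the change: the synchronicity at the transition state of channel 1, 0.83, and that at the transition state of channel 2, 0.86, are about the same.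

Now we need energies, and we fix the convention: unless something else is named, an energy here is an electronic energy at B3LYP-D3/TZVP in the gas phase, and a barrier is counted from the reactant as the data set optimised it on its own. The energies are the RGD1 data set's own, at B3LYP-D3/TZVP; the set assigned each saddle point to its reaction with a trained classifier and reports no path followed from any of them at a DFT level; bond orders and charges are ours, at B3LYP-D3(BJ)/def2-SVP on the data set's geometries. We take the two product sides against each other: the reaction energy in electronic energy at B3LYP-D3/TZVP in the gas phase (between the molecules of the two sides, each as the data set optimised it on its own) on channel 2, -2.5 kcal/mol, is lower than that on channel 1, 10.7 kcal/mol.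

How high are the two barriers? On which of the two it is: the blind forecast that channel 2 would have the lower barrier holds: the barrier in electronic energy at B3LYP-D3/TZVP in the gas phase (above the reactant as the data set optimised it on its own) on channel 1, 66.2 kcal/mol, is higher than that on channel 2, 49.3 kcal/mol. The calculation finds that the barrier in electronic energy at B3LYP-D3/TZVP in the gas phase (above the reactant as the data set optimised it on its own) of channel 2 lies 16.9 kcal/mol below that of channel 1. On the verdict between the two: channel 2 is favoured over channel 1, of the channels that the data set holds from this reactant. On the size of the gap: the blind forecast of 10.0 kcal/mol for the gap by which channel 2 would lie below the other, both barriers taken in electronic energy at B3LYP-D3/TZVP in the gas phase (above the reactant as the data set optimised it on its own), came out 6.9 kcal/mol too small.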